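Start with the ring of atoms in which the bonds change, and start from the reaction as drawn: `CC(C)/[CH:6]=[S+:7]/[O-:4].O=C(C(F)(F)F)[CH:9]=[CH2:2]>>CC(C)[C@H:6]1[S:7][O:4][CH2:2][C@@H:9]1C(=O)C(F)(F)F`. At the transition state the reacting atoms form a ring of five atoms: C6, S7, O4, C2 and C9. Where do those five come from? Three of them sit in one partner, `CC(C)/[CH:6]=[S+:7]/[O-:4]`, as a chain. C6 carries an isopropyl group and one hydrogen, a double bond joins it to S7, and a single bond joins S7 to O4. You can see a formal plus charge on S7 and a formal minus charge on O4. The other two atoms sit in the second partner, `[CH2:2]=[CH:9]C(=O)C(F)(F)F`. There C2 is a methylene end, and a double bond joins it to C9. C9 carries one hydrogen and a ketone carbonyl, and that carbonyl carries a trifluoromethyl group.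

Now read across the arrow. Which end meets which? C6 ends up bonded to C9 and O4 ends up bonded to C2, so each end of the chain meets one carbon of the double bond. Two bonds form, C6-C9 and O4-C2. C6-S7 drops to a single bond, and C9-C2 drops to a single bond. What do you find in the product, `CC(C)[C@H:6]1[S:7][O:4][CH2:2][C@@H:9]1C(=O)C(F)(F)F`? It is a neutral five-membered ring, and you can walk around it from C6 to S7, O4, C2, C9 and back to C6. The isopropyl group stays on C6 and the trifluoromethyl ketone stays on C9. The carbonyl is drawn the same on both sides of the arrow, and C6 and C9 are drawn as stereocentres.

No structure was relaxed in a solvent: each number there rests on single points at the gas-phase geometries and is set against the gas phase; energies are electronic, at B3LYP-D3(BJ)/def2-SVP, the barrier counted from the complex of the two partners; 0.5 kcal/mol or less counts as about the same. For this exo transition state, with the ketone carbonyl s-trans to the reacting C9-C2 double bond, the calculation finds a barrier of 10.7 kcal/mol in the gas phase. In the conductor-like model acetonitrile raises the barrier by 0.1 kcal/mol and toluene raises it by 0.1 kcal/mol: both count as about the same as in the gas phase. In SMD acetonitrile lowers the barrier by 0.1 kcal/mol and toluene leaves it unchanged to the tenth of a kcal/mol: both count as about the same as in the gas phase. Which of the two continuum models is used, the conductor-like one or SMD, moves the barrier by no more than 0.5 kcal/mol for either solvent. Charges are IAO charges. The labelled atoms are C6, S7 and O4 of the chain and C2 and C9 of the carbon-carbon double bond as drawn; at them C6-C9 and O4-C2 form, C6-S7 and C9-C2 drop to single bonds, and S7-O4 is drawn single on both sides. At the transition state the labelled atoms bear 0.49 e less charge, signs aside, than at the reactant end of the path. In every 100 steps computed alike whose labelled atoms bear over 0.10 e less charge, signs aside, at the transition state, acetonitrile in the conductor-like model lowers the barrier in 31, raises it in 34 and leaves it about the same in 35: this step belongs to the 35 with about the same barrier; in SMD acetonitrile leaves this step's barrier about the same. The def2-SVP basis is too small for the bonds of oxidised sulfur. With the geometries unchanged, a better level, ωB97M-V/def2-TZVP, gives this step a gas-phase barrier of 18.8 kcal/mol.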